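`O[C:2](O)=[CH2:5]` and `[CH-:11]=[N+:6]=[NH:10]` are the two molecules at the start of the first reaction, and `[H]/N=[C:13](/CC)[CH:1](C)[C-:7]=[NH2+:9]` is the single molecule at the start of the second reaction. What is each of them, read atom by atom?

Take the pair of the first reaction. In `O[C:2](O)=[CH2:5]` the carbon C2 bears two hydroxyl groups and is joined by a double bond to C5, a methylene end with two hydrogens. In `[CH-:11]=[N+:6]=[NH:10]` three atoms stand in a chain. C11, with one hydrogen and a formal negative charge, is drawn with a double bond to N6, which has a formal positive charge. N6 in turn is drawn with a double bond to N10, which bears one hydrogen.

Now the molecule of the second reaction. In `[H]/N=[C:13](/CC)[CH:1](C)[C-:7]=[NH2+:9]` the carbon C13 is the carbon of an imine: it has a double bond to a nitrogen that bears one hydrogen, and it bears an ethyl group. C13 is joined to C1, which bears a methyl group and one hydrogen. C1 is joined to C7, a carbon with a formal negative charge and no hydrogen. C7 is drawn with a double bond to N9, a nitrogen with two hydrogens and a formal positive charge.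

Which bonds change when the two molecules of the first reaction meet? The product is `O[C:2]1(O)[CH:11]=[N:6][NH:10][CH2:5]1`. C2-C11 forms and C5-N10 forms: the two ends of the three-atom chain are tied to the two carbons of the former double bond. C2-C5 drops to a single bond, and N10-N6 drops to a single bond. No bond breaks. The product is a ring of five atoms, with both hydroxyl groups still on one ring carbon, and it is drawn with no formal charge. At the transition state the reacting atoms form a ring of five atoms.

Which bonds change in the second reaction? The product is `[H]/N=[C:13](CC)\[C:7]([NH2:9])=[CH:1]/C`. C13-C7 forms and C13-C1 breaks: the imine carbon, with its ethyl group, moves from one carbon to the neighbouring one. C7-N9 drops to a single bond, which leaves an amino group on C7. C7-C1 rises to a double bond. The product is an open chain in which the imine stands next to an alkene that bears the amino group and the methyl group, and it too is drawn with no formal charge. At the transition state three of the four labelled atoms form a ring, and a bond that changes lies outside it.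

Where are the two reactions alike? Each starting side holds a carbon with a formal negative charge, drawn with a double bond to a nitrogen with a formal positive charge, and each product is drawn free of formal charges. In each, the charged carbon takes up a new carbon-carbon bond. In the first reaction that carbon is C11. In the second reaction it is C7.

Where are they unlike? The first reaction has oxygen, in two hydroxyl groups; the second reaction has none. The first reaction has its two nitrogens side by side; the second reaction has them in two separate groups. The first reaction closes a ring with two new bonds, one between carbons and one from carbon to nitrogen. The second reaction keeps an open chain and gives up one carbon-carbon bond for another. The second reaction bears alkyl groups, an ethyl and a methyl; the first reaction bears none.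

On the count of molecules and on the part of hydrogen, the first reaction starts from two molecules, the second reaction from one; in neither is a hydrogen among the atoms whose bonds form or break.

How high is each barrier, and from where is it counted?

The level is ωB97M-V/def2-TZVP on geometries from B3LYP-D3(BJ)/def2-SVP in the gas phase throughout; the first reaction's barriers are counted from the separated molecules, the second's from the minimum at the reactant end of the path. Zero-point and thermal terms come from the frequencies at B3LYP-D3(BJ)/def2-SVP, at 298.15 K. The barrier of the first reaction, kind by kind, in kcal/mol: 19.3 (electronic energy), 20.3 (with zero-point energy), 19.7 (enthalpy), 31.2 (free energy, harmonic, 1 atm), 29.6 (free energy, low modes after Grimme, 1 M). For the second reaction, in kcal/mol: 32.1 in electronic energy, 30.2 with zero-point energy, 30.1 as an enthalpy, 30.9 as a free energy (harmonic, 1 atm), 30.6 as a free energy (low modes after Grimme, 1 M).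

What does zero-point energy do to each barrier? In the calculation, adding zero-point energy moves the second reaction's barrier by -1.9 kcal/mol and the first reaction's by +1.0 kcal/mol: the second reaction's step is the lower by 2.9 kcal/mol.

What comes with the passage from enthalpy to free energy? Here going from enthalpy to free energy (harmonic, 1 atm) moves the first reaction's barrier by +11.5 kcal/mol and the second reaction's by +0.8 kcal/mol: the first reaction's step is the higher by 10.7 kcal/mol.

Where do these two steps stand among other computed reactions of their kind? For reactions that start as a pair, among the 1,311 computed reactions from two molecules the step from enthalpy to free energy has a median of +12.4 kcal/mol and its first and last tenth at +10.4 kcal/mol and +14.0 kcal/mol: the first reaction's, +11.5 kcal/mol, lies between these two tenths. For reactions that start as a single species, among the 7,019 computed reactions from one molecule the step from enthalpy to free energy has a median of +0.4 kcal/mol and its first and last tenth at -0.7 kcal/mol and +1.7 kcal/mol: the second reaction's, +0.8 kcal/mol, lies between these two tenths.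

What does the change of standard state do to each barrier?

From 1 atm to 1 M: the first reaction's free-energy barrier, in which two molecules become one saddle point, falls by 1.9 kcal/mol at 298.15 K (RT ln 24.46); the second reaction's, in which one species goes in, stays as it is.

How do the two barriers stand to each other at the two ends of the series? The computed answer is that the second reaction's barrier is the higher in both: by 12.8 kcal/mol in electronic energy and by 1.0 kcal/mol in free energy (low modes after Grimme, 1 M), a gap narrower by 11.8 kcal/mol.

Set among other pairs of this sort, the step from enthalpy to free energy is the higher for the reaction from two molecules, as in 100 of 100 pairs of this kind.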